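`NC(=O)[C@@H]1CC[CH2:6][c:2]2c1[nH][n:1][c:7]2-[c:9]1[cH:3]cc(Cl)c[c:8]1[Cl:4]`

The part that moves is the C7-C9 bond, the single bond between a pyrazole ring and a dichlorophenyl ring in this compound: `NC(=O)[C@@H]1CC[CH2:6][c:2]2c1[nH][n:1][c:7]2-[c:9]1[cH:3]cc(Cl)c[c:8]1[Cl:4]`. The step is the passage of two joined aromatic rings through one plane. The pyrazole carries its one hydrogen on the ring nitrogen bonded to N1, and it shares an edge with a saturated six-membered carbocycle through C2 and the carbon beside that nitrogen. The ring methylene bonded to C2 carries H6, and it points toward the phenyl side. The primary amide hangs from the carbocycle at the far end, on the carbon bonded to the other fusion atom. On the phenyl ring, the second chlorine sits opposite C9, on the line of the axis, where it simply spins in place. No bond forms or breaks along the way, and start and end share one drawing. Think of the two rings as plates on a shared spindle, and look at what sits on their rims. The coordinates and energies were computed with OrbMol v2, which is a neural network potential. Of the four atoms beside the axis, C8 bears a chlorine, C3 bears a hydrogen, C2 belongs to a fused ring and N1 is bare.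

The drawing leaves some things open. How far from the flat form do the plates sit in the first minimum and the second minimum? Which atoms line up as they pass through it, and how near do they come? Does the spindle itself or the angle at C7 give way? How much does the passage cost, and do the two ends sit level?

Start with the shape. The twist about C7-C9 reads 8° in the transition state, against about 55° in the first minimum and about 55° in the second minimum. At the transition state the dihedral angle C2-C7-C9-C8 comes to -171°. In the flat form C2 lines up with C3, and N1 with C8. A second flat form, C2 beside C8, was left out. At the saddle point, where C2 meets C3, H6···H3 is down to 1.91 Å. Where N1 passes C8, the nearest approach is N1···Cl4 at 2.88 Å. C7-C9 keeps the value 1.48 Å from start to end. The angle N1-C7-C9 reads 121° at the saddle, against 120° in the first minimum and 122° in the second minimum.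

Now the energies. Gas-phase electronic energy is meant, measured from the first minimum. The turn meets a 6.4 kcal/mol barrier. The barrier rests on a single initial conformer. Counted from the start, the final form is 1.8 kcal/mol higher. The same path carries a barrier of 4.6 kcal/mol for the way back. The potential imitates ωB97M-V/def2-TZVPD.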